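The exam question: for the step `COC(=O)c1ccc([C:8]([S:9][CH2:2][CH:6]=[CH2:5])=[CH2:1])cc1>>COC(=O)c1ccc([C:8](=[S:9])[CH2:1][CH2:5][CH:6]=[CH2:2])cc1`, how high is the barrier, how long are C1-C5 and S9-C2 at the transition state, and where on the path does that transition state stand?

The forecaster thought at once that the six reacting atoms would reorganise in a single move with no intermediate. The drawing shows what those atoms are. S9 joins C8 to C2, C8 carries the methylene end C1 through a double bond, and C8 also bears the aryl ring with its para ester group. The allyl unit runs from C2 through C6 to C5, with its double bond between C6 and C5. In the product C1-C5 forms and S9-C2 breaks, C8-S9 rises to a double bond, C2-C6 rises to a double bond, and both C1-C8 and C6-C5 drop to single bonds. The step drawn here, read from left to right, is a Claisen-type [3,3]-sigmatropic rearrangement of an allyl vinyl or allyl aryl ether, sulfide or amine. The transition state in question is a boat: the six atoms of the ring in which the bonds form and break lie roughly as in the boat form of cyclohexane, not as in its chair form.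

The forecaster mistakenly reasoned that C8 would take on partial allylic and radical-like character at the transition state, but C8 is the middle atom of its allyl-type unit, and allylic radical character falls on the ends, C1 and S9. From that mistaken premise it reasoned that the aryl ring with its ester group would delocalise the developing density and lower the barrier somewhat. It expected the aryl ring to stay conjugated along the whole path, with the double bond at C8 in the reactant and with the thiocarbonyl group in the product. The forecaster judged the bond from sulfur to carbon long and weak, so S9-C2 should be strongly stretched at the saddle point. C1-C5 was expected to be still open there. The forecaster pictured the two allylic fragments eclipsed in the boat, which should leave the ring more open still. From these arguments the forecaster expected one figure for the barrier and one length for each of the two bonds. It reasoned that the transition state would be neither reactant-like nor product-like but central.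

Now to the calculation. Along the path the bonds change in one stage. The optimised transition state has a C1-C5 distance of 2.21 Å at the transition state, and the forecast of 2.30 Å for C1-C5 was 0.09 Å too long, which counts as a hit. This new bond ends with a C1-C5 distance of 1.55 Å at the product end of the path. The bond that breaks starts with an S9-C2 distance of 1.85 Å at the reactant end of the path. The saddle point then has an S9-C2 distance of 2.41 Å at the transition state, and the forecast of 2.45 Å for S9-C2 was 0.04 Å too long, which counts as a hit.

Energies come next, and unless something else is named, an energy here is an electronic energy with zero-point energy at ωB97M-V/def2-TZVP on geometries from B3LYP-D3(BJ)/def2-SVP in the gas phase, and a barrier is counted from the reactant at its lowest located minimum. Between the two ends of the path the calculation places a reaction energy in electronic energy with zero-point energy between the separate, relaxed molecules of the two sides at ωB97M-V/def2-TZVP//B3LYP-D3(BJ)/def2-SVP in the gas phase that comes to -0.9 kcal/mol. The climb to the saddle point is a barrier in electronic energy with zero-point energy above the reactant at its lowest located minimum at ωB97M-V/def2-TZVP//B3LYP-D3(BJ)/def2-SVP in the gas phase that comes to 32.1 kcal/mol. The blind forecast of 28.0 kcal/mol for the barrier in electronic energy with zero-point energy above the reactant at its lowest located minimum at ωB97M-V/def2-TZVP//B3LYP-D3(BJ)/def2-SVP in the gas phase was 4.1 kcal/mol too low.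

There remains the look of the transition state, and for this the bond orders are of Wiberg's kind, in the IAO basis and the charges are IAO charges, at B3LYP-D3(BJ)/def2-SVP. The saddle point has a C1-C5 bond order of 0.38 at the transition state and an S9-C2 bond order of 0.42. Around the ring stand a C8-S9 bond order of 1.35 and a C2-C6 bond order of 1.47. Further round come a C1-C8 bond order of 1.47 and a C6-C5 bond order of 1.47. The sulfur atom has 0.10 e on S9 at the reactant end of the path and -0.06 e on S9 at the transition state. The carbon that it lets go has -0.31 e on C2 at the reactant end of the path and -0.25 e on C2 at the transition state. The two carbons of the new bond are next, with -0.29 e on C1 at the reactant end of the path and -0.26 e on C1 at the transition state for one of them. The other has -0.28 e on C5 at the reactant end of the path and -0.24 e on C5 at the transition state. As for the progress of the two reacting bonds, C1-C5 stands at 39% of its change in bond order, and S9-C2 stands at 56% of its change in bond order. The two forming and breaking bonds have made 48% of their change in bond order on average, with a synchronicity of 0.82 at the transition state. The blind forecast that the transition state would be central holds: the saddle point is central.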